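`O=c1o[cH:2][cH:4][cH:7][cH:9]1.Cc1ccc([CH:5]=[CH2:1])cc1>>Cc1ccc([C@H:5]2[C@@H:9]3C(=O)O[C@@H:2]([CH:4]=[CH:7]3)[CH2:1]2)cc1`

`O=c1o[cH:2][cH:4][cH:7][cH:9]1.Br[CH:5]=[CH2:1]>>O=C1O[C@@H:2]2[CH:4]=[CH:7][C@H:9]1[C@@H:5](Br)[CH2:1]2`

Read from left to right, both reactions drawn here are of one class: each is a Diels-Alder reaction of a 2-pyrone with an alkene.

One change separates the two drawings: the group on C5 of the alkene, a 4-methylphenyl group in the 4-methylphenyl member and a bromo group in the bromo member. Everything else is shared, and what comes now goes for both. The pyrone is a six-membered ring of five carbons and one oxygen, with a carbonyl group on the ring carbon beside that oxygen. Reading round the ring from the oxygen: C2, C4, C7, C9, then the carbonyl carbon. As drawn, its two ring double bonds are C4-C2 and C9-C7. The alkene is C5-C1: C1 is a bare methylene end, and C5 carries one hydrogen and the changed group.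

Two bonds form, C9-C5 and C2-C1, and no bond breaks. C4-C2, C9-C7 and C5-C1 each drop to a single bond, and C7-C4 rises to a double bond. Note for later: the changed group stands directly on a reacting atom: C5 is one end of the new C9-C5 bond.

Each product is a bridged bicycle with C2 and C9 as bridgeheads. Three two-atom bridges join them: the ring oxygen with the carbonyl carbon, C4 with C7, and C1 with C5, and C5 still holds the changed group.

A gap is called only where it is larger than 1.0 kcal/mol; the two barriers have the same kind of zero: the separated molecules; one set of geometries, from the gas phase, serves both media; electronic energy and the level B3LYP-D3(BJ)/def2-SVP apply to every barrier here.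

In the gas phase, the 4-methylphenyl member has a barrier of 13.3 kcal/mol and the bromo member one of 17.2 kcal/mol, a gap of 3.9 kcal/mol with the 4-methylphenyl member as the lower.

In a conductor-like polarizable continuum model of acetonitrile one finds a barrier of 13.3 kcal/mol for the 4-methylphenyl member and of 17.8 kcal/mol for the bromo member: the 4-methylphenyl member has the lower barrier, by 4.5 kcal/mol.

Set against the gas phase, the conductor-like model of acetonitrile moves the 4-methylphenyl member's barrier by 0.0 kcal/mol and the bromo member's by +0.6 kcal/mol: the gap (the bromo member's barrier less the 4-methylphenyl member's) goes from +3.9 kcal/mol to +4.5 kcal/mol and so moves by 0.6 kcal/mol.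

Among 178 counted pairs that 125 reactions of the class form, the same change of medium moves a barrier by 0.6 kcal/mol in the median and a pair's gap by 0.7 kcal/mol, sizes without sign; eight of ten gaps move by 1.2 kcal/mol or less; 128 of the pairs have a gap that is called in the gas phase: in the conductor-like model of acetonitrile the order is kept in 111 of these, turned round in none and too close to call in 17; the count takes in this pair too.

Should a further pair of this class come up, what the gap is in the gas phase serves as the estimate in the conductor-like model of acetonitrile, and eight of ten stay within 1.2 kcal/mol of that; the barriers themselves move no further in this class: 0.6 kcal/mol in the median against 0.7 kcal/mol; how true the continuum model is lies outside these numbers.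

This pair's own move of the gap, 0.6 kcal/mol, lies within the 1.2 kcal/mol that covers eight cases of ten; the pair's order holds: the 4-methylphenyl member has the lower barrier in the gas phase and in the conductor-like model of acetonitrile.

How often such an estimate holds was counted on some computed cases of the class; for further cases it may hold less often.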